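`S(=O)(c1c(Cl)cc(Cl)[c:7]([C:2]([NH:4][c:1]2cc(c(F)c(c2Br)F)F)=[O:6])[cH:3]1)(N1CCOCC1)=O`

On the carbonyl side of the moving bond, C2 carries O6 and the acyl ring through C7. That ring bears a chlorine beside C7, another chlorine opposite C7, and a sulfonyl group tied to the nitrogen of a morpholine ring. On the other side, N4 carries H4 and an aryl ring through C1, with a bromine on one flank of C1 and a row of fluorines beyond it. Here is the whole molecule on the board: `S(=O)(c1c(Cl)cc(Cl)[c:7]([C:2]([NH:4][c:1]2cc(c(F)c(c2Br)F)F)=[O:6])[cH:3]1)(N1CCOCC1)=O` We follow C2-N4. The step is a turn around the bond from carbon to nitrogen in an N-aryl amide. Before the turn C1 stands on the side of O6, and after the turn H4 does. The neural network potential OrbMol v2 gave energies and coordinates.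

The forecaster took the start for the ordinary trans amide, with the aryl rings held far apart and H4 perhaps touching the ortho chlorine or the ortho bromine. The end, with H4 beside O6 and C1 pushed toward C7, forced the rings face to face, and although stacking of electron-poor rings and little lost conjugation offered some relief, that form was judged moderately higher. The barrier was taken as the price of breaking the nitrogen lone pair's donation into the carbonyl. The halogenated ring on N4 competed for that lone pair and the ortho bromine strained the planar start, and both were thought to lower the barrier. The electron-poor acyl ring pulled the other way by demanding donation and strengthening the partial double bond. With no surroundings to stabilise the polar start, the barrier was left modest. At the saddle point the lone pair was pictured orthogonal to the carbonyl, and C2-N4 was expected to stretch to about a single bond between trigonal centres.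

Now we walk along the path, and our opening line on the board follows H4 as N4 swings. Before the turn the torsion angle O6-C2-N4-H4 is about 175°, at the transition state 68°, after the turn about 10°. Next we follow C1, the ring carbon on N4. The torsion O6-C2-N4-C1 goes from about -5° through -65° at the saddle to about 180°. At the transition state C1 and H4 straddle the carbonyl plane and lean toward O6. Each ring hangs from the amide by a bond of its own, and we chalk those in too. N4-C1 turns as well on the way. C2-C7 turns as well on the way, and the tilt about C2-C7, counted from flat, moves from about 55° through about 20° at the saddle to about 70°. Now we come to the bond itself. C2-N4 passes from 1.37 Å through 1.45 Å in the transition state to 1.37 Å. The guess of 1.43 Å for the axis at the transition state lay 0.02 Å too short. C2-O6 moves from 1.21 Å before the turn to 1.20 Å in the transition state and to 1.21 Å after the turn. Then we look at the nitrogen, which holds C1, C2 and H4. The sum of the three bond angles at N4 reads about 345° in the transition structure, against 360° before the turn and 359° after the turn. The potential stands in for ωB97M-V/def2-TZVPD.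

The ladder of energies goes up on the board next. Gas-phase electronic energy is meant, measured from the starting minimum. We mark a saddle point 14.8 kcal/mol above the start on it. The barrier belongs to a single initial conformer. On the barrier the forecaster named 16.0 kcal/mol, which is 1.2 kcal/mol too high. Counted from the start, the final form is 1.5 kcal/mol higher. For the end minus the start the guess was 3.0 kcal/mol, 1.5 kcal/mol too high. The same ladder carries a barrier of 13.3 kcal/mol for the way back. We finish by marking the edge of this search. Only one of the two ways over the top was computed.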